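The ring of atoms in which the bonds change belongs to this reaction: `O[C@H:6]1[CH2:7][C@H:1]2O[C@@H:4]12>>O/[CH:6]=[CH:4]\O[CH:1]=[CH2:7]`.

In this step two carbon-carbon bonds break and two carbon-carbon single bonds become double bonds; the steps of its class, steps that start from one molecule, taken from two public data sets and computed anew, all share this pattern of bonds between the same elements. The class takes in which changing bonds share an atom and leaves out all else in a structure; in size the members go up to 10 non-hydrogen atoms.

Which atoms make up that ring? At the saddle point the reacting atoms are the four carbons C6, C7, C1 and C4, taken in that order round the ring.

What is the reactant? It is a bicyclic alcohol. In the drawing, C6, C7, C1 and C4 close a four-membered carbon ring, and one oxygen bridges C1 and C4 as an epoxide, a three-membered ring fused to the four-membered ring along C1-C4.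

What sits on each of these carbons? C6 bears the hydroxyl group and one hydrogen. C7 is a methylene carbon. C1 and C4 each bear one hydrogen beside the epoxide oxygen.

Which bonds change? Of the four sides of the carbon ring, the two that share no atom, C6-C7 and C1-C4, break. The other two sides, C6-C4 and C7-C1, each rise to a double bond.

What is new in the product? It is an open chain with no ring at all: the former epoxide oxygen is now an ether oxygen between two alkene units. On one side it carries a vinyl group, C1 with the methylene end C7. On the other it carries C4, doubly bonded to C6, and the hydroxyl group on C6 stands cis to the ether oxygen across that double bond.

Measured from the minimum at the reactant end of the path, the two barriers share one level, B3LYP-D3(BJ)/def2-SVP, which also gave geometries and harmonic frequencies; the gas counts as ideal, 1 atm, 298.15 K; in this class one molecule passes through the saddle point. A Gibbs free energy of activation adds to the electronic barrier the changes in zero-point energy, thermal enthalpy and, times minus the temperature, entropy. -3.8 kcal/mol: that is the correction of this step, whose barrier is 73.1 kcal/mol in electronic energy and 69.3 kcal/mol in free energy. A lone molecule gives up neither its translation nor much of its rotation on the way up, so the entropy term stays small: -0.7 kcal/mol. Over 63 counted steps of the class: a median correction of -3.3 kcal/mol, -5.0 kcal/mol to -1.7 kcal/mol for four in five; this step's correction lies inside that range. With 3.3 kcal/mol taken off, the electronic barrier met the barrier in free energy within 1.7 kcal/mol in at least four of five counted steps; the same serves for a further step of the class. Checked on this step itself: 69.8 kcal/mol from the rule, 69.3 kcal/mol from the calculation, a distance of 0.5 kcal/mol, inside the margin.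

How often such an estimate holds was counted on some computed cases of the class; for further cases it may hold less often.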